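`[Pd+:2](<-[P:1](C1CCCCC1)(C1CCCCC1)C1CCCCC1)(<-[OH:4][B-:5]([c:6]1cccs1)(O)O)[c:3]1c(c2c(C)n[nH]c2cc1)Oc1cc(C#N)cc(C#N)c1>>[Pd:2](<-[OH:4][B:5](O)O)(<-[P:1](C1CCCCC1)(C1CCCCC1)C1CCCCC1)([c:3]1c(c2c(C)n[nH]c2cc1)Oc1cc(cc(c1)C#N)C#N)[c:6]1cccs1`

Start at the far end of the drawing, at the benzene ring with its two nitrile groups. An ether oxygen links that ring to the six-membered ring of an indazole, whose five-membered ring carries a methyl group and a nitrogen with its hydrogen. C3, the next carbon along from the one bearing the ether oxygen, is bonded to the metal. Pd2 is where this aryl group, P1 and O4 meet. P1 belongs to tricyclohexylphosphine. O4 is a hydroxyl oxygen that also sits on B5, and the drawing puts a positive charge on palladium and a negative one on boron. B5 also holds two other hydroxyl groups and a thiophene ring, attached through C6. OrbMol v2 (a neural network potential) supplied both energies and geometries. After the arrow the thiophene ring sits on Pd2, both charges are gone, and boric acid stays on the metal through O4. What happens here is a transmetalation from boron to palladium. The thiophene ring is the group that moves, while the aryl group and P1 stay on palladium.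

The drawing leaves some questions open. Where is C6 before the arrow? The drawing leaves it out, but C6 bridges B5 and Pd2 from the start. Pd2-C6 comes to 2.12 Å at the top of the barrier, against 2.33 Å in the starting form and 2.04 Å in the final form. How far has the old bond stretched at the top of the barrier? In the starting form C6-B5 is 1.67 Å, at the top of the barrier 2.01 Å. B5-O4 stands at 1.49 Å at the top of the barrier, against 1.54 Å in the starting form and 1.40 Å in the final form. What happens inside the ring of Pd2, O4, B5 and C6? The angle C6-Pd2-O4 is 67° in the starting form, 75° at the top of the barrier and 88° in the final form. Do the other bonds to the metal hold? Pd2-C3 comes to 1.98 Å at the top of the barrier, against 1.99 Å in the starting form and 1.98 Å in the final form. Pd2-P1 is 2.27 Å in the starting form, 2.32 Å at the top of the barrier and 2.38 Å in the final form. How do the atoms on the metal arrange themselves? At the top of the barrier the four atoms on Pd2 pair off, C6 across from P1 and O4 across from C3. The bond Pd2-C6 is completed, and C6-B5 is lost.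

Now the energies. The scale is gas-phase electronic energy, from the starting minimum, if nothing else is said. The step faces a barrier of 4.3 kcal/mol in electronic energy. The barrier belongs to one starting conformer. Alongside it stands 2.7 kcal/mol as the free energy of activation at 298 K (low modes treated after Grimme). The potential was fitted to ωB97M-V/def2-TZVPD. The end lies 10.9 kcal/mol below the start in electronic energy. In free energy at 298 K the end lies at -12.7 kcal/mol against the start. The final form faces a barrier of 15.2 kcal/mol in electronic energy for the way back. This is a single step of the cycle, from a complex treated as formed.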